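Student: In `C[CH2:1]CCCN[C:6](O)=[O:9]>>C[CH:1]1CCCN[C:6]1(O)[OH:9]`, what has to be made and broken at C6-C1, O9-H1, C1-H1 and C6-O9?

Tutor: In this step, as in every member of its class, a carbon-carbon bond forms, a hydrogen-oxygen bond forms, a carbon-hydrogen bond breaks and a carbon-oxygen double bond becomes a single bond; the members are steps that start from one molecule, all from two public data sets and recomputed here. The class takes in which changing bonds share an atom and leaves out all else in a structure; in size the members go up to 10 non-hydrogen atoms. The reactant, `C[CH2:1]CCCN[C:6](=[O:9])O`, is a carbamic acid whose nitrogen carries an unbranched pentyl chain. Its carbonyl carbon, C6, is bonded to that nitrogen, to a hydroxyl group and, through the double bond, to O9. C1 is the fourth carbon of the chain counted from the nitrogen: three methylene groups separate the two, a methyl group ends the chain on the far side of C1, and C1 bears two hydrogens, one of which is H1. In this step C1-H1 breaks and O9-H1 forms, so H1 passes from carbon to oxygen. In the same step C6-C1 forms and C6-O9 drops to a single bond. At the saddle point C1, H1, O9 and C6 form a ring of four atoms. The product, `C[CH:1]1CCCN[C:6]1(O)[OH:9]`, has a new six-membered ring made of C6, the nitrogen, three methylene groups and C1. C6 now bears two hydroxyl groups, one of them O9 with the former H1, and C1 bears the methyl group and one hydrogen.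

Measured from the minimum at the reactant end of the path, the two barriers share one level, B3LYP-D3(BJ)/def2-SVP in the gas phase, which also gave geometries and harmonic frequencies; in this class one molecule passes through the saddle point. No vibration is ever at rest; what all of them keep at absolute zero is the zero-point energy, and its change enters the barrier. This step's barrier is 82.6 kcal/mol in electronic energy and 78.8 kcal/mol with zero-point energy: a correction of -3.8 kcal/mol. 96 steps counted for the class: a median correction of -3.5 kcal/mol, four in five between -4.5 kcal/mol and -2.6 kcal/mol; this step's correction lies inside that range. With 3.5 kcal/mol taken off, the electronic barrier met the barrier with zero-point energy within 1.0 kcal/mol in at least four of five counted steps; the same serves for a further step of the class. Here: 82.6 kcal/mol less 3.5 kcal/mol leaves 79.1 kcal/mol, against 78.8 kcal/mol computed: 0.3 kcal/mol apart, inside the margin.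

How often such an estimate holds was counted on some computed cases of the class; for further cases it may hold less often.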